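`O=[C:5]1[O:3][C@@H:11]2[CH:6]=[CH:2][C@@:1]1(F)[CH:7]=[CH:8]2>>O=[C:5]=[O:3].F[c:1]1[cH:2][cH:6][cH:11][cH:8][cH:7]1`

`C[Si](C)(C)[C:8]1=[CH:7][C@@:1]2(F)[C:5](=O)[O:3][C@@H:11]1[CH:6]=[CH:2]2>>O=[C:5]=[O:3].C[Si](C)(C)[c:8]1[cH:11][cH:6][cH:2][c:1](F)[cH:7]1`

Taken from left to right as drawn, each of the two reactions is a retro-Diels-Alder loss of carbon dioxide from the bicyclic adduct of a 2-pyrone and an alkyne.

The single change: C8 carries hydrogen in the hydrogen member and a trimethylsilyl group in the trimethylsilyl member. Left-hand side, in each member: one bicycle with bridgeheads C1, which bears fluorine, and C11, linked by three bridges: the ester unit C5 and O3, the alkene C2 and C6, the alkene C7 and C8. Right-hand side, in each member: carbon dioxide, holding C5 and O3, plus a benzene ring made of C1, C2, C6, C11, C8 and C7, with fluorine on C1. Same bond changes in both members. C1-C5 and C11-O3 break. The right-hand side has no bond between atoms that are unbonded on the left. O3-C5 rises to a double bond. C1-C2, C1-C7, C6-C11 and C11-C8 gain double-bond character, while C2-C6 and C7-C8, drawn double on the left, end up as bonds of the benzene ring. The trimethylsilyl group stands on C8 on both sides. C8 belongs to neither breaking bond; it is next to C11, an atom of C11-O3, and two bonds from C1, with C7 in between.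

Reactants and products keep the structures optimised at B3LYP-D3(BJ)/def2-SVP, at whichever level their energy is computed; only the level changes; the reaction energies stay electronic and in the gas phase; either member's reaction energy is a difference between the separate, relaxed molecules of the two sides: right-hand side less left-hand side; reaction energies are ranked with their signs, the more negative being the lower, and not ranked at 1.0 kcal/mol or less apart.

At B3LYP/def2-SVP the reaction energy of the hydrogen member is -58.8 kcal/mol and that of the trimethylsilyl member -54.7 kcal/mol; the difference comes to 4.1 kcal/mol, and the lower value belongs to the hydrogen member.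

Taken at B3LYP-D3(BJ)/def2-SVP, the reaction energy is -53.5 kcal/mol in the hydrogen member's case and -49.1 kcal/mol in the trimethylsilyl member's; the hydrogen member's reaction energy is the lower of the two, by 4.4 kcal/mol.

Subtracting the hydrogen member's reaction energy from the trimethylsilyl member's gives the energy of a formal exchange: the trimethylsilyl member's reaction forwards, the hydrogen member's backwards.

Putting B3LYP-D3(BJ)/def2-SVP in place of B3LYP/def2-SVP shifts the hydrogen member's reaction energy by +5.3 kcal/mol and the trimethylsilyl member's by +5.6 kcal/mol; with its sign, the difference is +4.1 kcal/mol before and +4.4 kcal/mol after the change, 0.3 kcal/mol apart.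

The count for this class covers 329 pairs built from 247 reactions: one reaction energy shifts by 5.8 kcal/mol and a pair's difference by 0.2 kcal/mol (median sizes); in eight pairs out of ten the difference changes by 0.4 kcal/mol at most; a lower member can be named at B3LYP/def2-SVP in 251 pairs: at B3LYP-D3(BJ)/def2-SVP the same member is lower in 239, the other in none, and the call is too close in 12; this pair was itself counted for the class.

If a pair is a new one of this class, the difference at B3LYP/def2-SVP serves as the estimate at B3LYP-D3(BJ)/def2-SVP, to within 0.4 kcal/mol eight times out of ten; the ranking is kept in 239 of 251 ranked pairs; a difference changes by 0.2 kcal/mol in the median, a reaction energy on its own shifts by 5.8 kcal/mol: at least twice as much; what is measured is the change of level, not the error of either level.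

This pair: a change of 0.3 kcal/mol in the difference, within the 0.4 kcal/mol that covers eight pairs in ten; at B3LYP/def2-SVP as at B3LYP-D3(BJ)/def2-SVP, the lower reaction energy belongs to the hydrogen member.

How often such an estimate holds was counted on some computed cases of the class; for further cases it may hold less often.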